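Which bonds have to be made and broken on the way through `C/[N:3]=[C:2](\C)[O:4][c:5]1cccc(-c2ncco2)c1>>C[N:3]([C:2](C)=[O:4])[c:5]1cccc(-c2ncco2)c1`, and how high is the barrier for that?

The bond to be made is C5-N3, and the bond to be broken is C5-O4. As drawn, from left to right, this step is a Chapman rearrangement.

Let us go through the reactant as drawn, one reacting atom at a time. C2 carries a methyl group, a double bond to N3 and a single bond to O4. N3 carries a methyl group of its own beside that double bond, and it has no bond to any ring. O4 links C2 to C5, and C5 is a carbon of a benzene ring. Both ring neighbours of C5 carry hydrogen.

That benzene ring has a second substituent, an oxazole ring: a five-membered ring with one nitrogen and one oxygen, attached through the carbon that stands between those two atoms. Going round the benzene ring from C5, one ring carbon bearing hydrogen separates C5 from the carbon that holds the oxazole.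

Now to the changes. C5 exchanges its partner: C5-O4 breaks and C5-N3 forms. Between the other atoms, O4-C2 rises to a double bond, and C2-N3 drops to a single bond. None of the bonds of the oxazole ring or of the methyl groups is among those that change.

In the product `C[C:2](=[O:4])[N:3](C)[c:5]1cccc(-c2ncco2)c1`, N3 bears three carbons, namely its methyl group, C2 and C5, and O4 is now a carbonyl oxygen on C2.

On geometries from B3LYP-D3(BJ)/def2-SVP throughout: electronic energies in the gas phase, with barriers from the reactant at its lowest located minimum. At B3LYP/def2-SVP this step's barrier is 40.5 kcal/mol, at B3LYP-D3(BJ)/def2-SVP 40.4 kcal/mol: a move by -0.1 kcal/mol. The 117 steps of its class computed alike show -0.3 kcal/mol in the median for that change, eight of ten between -1.6 kcal/mol and +0.2 kcal/mol: this step lies inside that span. Between B3LYP/def2-SVP and B3LYP-D3(BJ)/def2-SVP the class's median move is small, -0.3 kcal/mol: on a next step of this class computed alike it is the allowance that counts: 1.3 kcal/mol around the barrier at B3LYP/def2-SVP with the median added, as in eight of ten or more of these steps. For this step too the sum came within the allowance: 40.2 kcal/mol, 0.2 kcal/mol from its barrier at B3LYP-D3(BJ)/def2-SVP; without the median added the miss is 0.1 kcal/mol; this step is one of the 117 steps counted.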